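`[BH3-:3][NH3+:7].C1CC([N:4]=[CH2:1])C1>>[BH2:3][NH2:7].C1CC([NH:4][CH3:1])C1`

`[BH3-:3][NH3+:7].N#CC[N:4]=[CH2:1]>>[BH2:3][NH2:7].N#CC[NH:4][CH3:1]`

Each of the two reactions drawn here, read from left to right, is a transfer of two hydrogens from an amine borane to an imine.

The single change between the two structures is the group on N4 of the imine: a cyclobutyl group in the cyclobutyl member, a cyanomethyl group in the cyanomethyl member. That group stands directly on N4, an atom that gains a bond in the reaction. The cyclobutyl group is a saturated ring of four carbon atoms. The cyanomethyl group is a methylene carbon bearing a cyano group. The other molecule is the same in both members: an amine borane, with B3 bonded to N7, a formal negative charge on B3 and a formal positive charge on N7. In both members the bonds H7-N7 and B3-H3 break and the bonds H7-N4 and H3-C1 form, and C1-N4 drops to a single bond. The products are an aminoborane, with B3 bonded to N7 and neither atom formally charged, and a secondary amine, whose N4 bears the former H7, the varied group and a methyl group built on C1.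

A gap is called only where it is larger than 1.0 kcal/mol; the zero of both barriers is the separated molecules; no structure is optimised anew for either level: the geometries are those of B3LYP-D3(BJ)/def2-SVP; all barriers here are electronic energies in the gas phase. The barriers at M06-2X/def2-TZVP are 10.6 kcal/mol for the cyclobutyl member and 5.3 kcal/mol for the cyanomethyl member; the gap is 5.3 kcal/mol, and the lower barrier is the cyanomethyl member's. At ωB97M-V/def2-TZVP the barrier is 12.6 kcal/mol for the cyclobutyl member and 7.7 kcal/mol for the cyanomethyl member; the cyanomethyl member's is the lower by 4.9 kcal/mol. The cyclobutyl member's barrier moves by +2.0 kcal/mol from M06-2X/def2-TZVP to ωB97M-V/def2-TZVP, the cyanomethyl member's by +2.4 kcal/mol; the gap, the cyanomethyl member's barrier less the cyclobutyl member's, goes from -5.3 kcal/mol to -4.9 kcal/mol: a move of 0.4 kcal/mol. Taking the counted pairs of the class together, 148 pairs of 122 reactions, the same change of level moves a barrier by 1.8 kcal/mol in the median and a pair's gap by 0.3 kcal/mol, sizes without sign; eight of ten gaps move by 0.6 kcal/mol or less; of the 90 pairs whose gap is called at M06-2X/def2-TZVP, the order is kept at ωB97M-V/def2-TZVP by 80, turned round by none and too close to call for 10; this pair is one of those counted. With a further pair of the class in view, the gap at ωB97M-V/def2-TZVP is estimated as the gap at M06-2X/def2-TZVP, plus or minus 0.6 kcal/mol in eight cases of ten; the barriers themselves move at least twice as far: 1.8 kcal/mol in the median against 0.3 kcal/mol; these numbers leave aside how near either level comes to the truth. With 0.4 kcal/mol, the move of this pair's gap lies within the 0.6 kcal/mol that eight of ten keep; the cyanomethyl member has the lower barrier at M06-2X/def2-TZVP and at ωB97M-V/def2-TZVP alike: the order holds.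

How often such an estimate holds was counted on some computed cases of the class; for further cases it may hold less often.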